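`C[C:10](=[O:6])[C:1](C(F)F)=[C:8]=[O:5].C[C:2]#[CH:4]`

On C1 of the ketene `C[C:10](=[O:6])[C:1](C(F)F)=[C:8]=[O:5]` sit a difluoromethyl group and the acetyl carbon C10 with its oxygen O6, and C1 is double-bonded to the ketene carbon C8, which bears O5. The alkyne partner is `C[C:2]#[CH:4]` in the methyl member and `CO[C:2]#[CH:4]` in the methoxy member: C4 bears hydrogen, and C2 bears the group that varies. The reaction as drawn for the methyl member is `C[C:10](=[O:6])[C:1](C(F)F)=[C:8]=[O:5].C[C:2]#[CH:4]>>C[c:10]1[o:6][c:2](C)[cH:4][c:8](=[O:5])[c:1]1C(F)F`. The varied group sits directly on C2, a reacting atom: O6-C2 forms there, and C8-C4 forms at the other alkyne carbon.

From the structures one would expect C4 to attack C8 as a nucleophile, with positive character developing on C2. The forecaster reasoned that the barrier would depend on the nucleophilicity of C4 and on the capacity of C2 to stabilize that character. The forecaster expected the lone pair of the methoxy group to do both jobs well. A methyl group should donate only weakly and polarize the alkyne much less. The forecaster concluded that the methoxy member would have the lower barrier, and it judged that the large electronic mismatch of the partners would give a clear gap.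

The level is ωB97M-V/def2-TZVP//B3LYP-D3(BJ)/def2-SVP in the gas phase and the energies are given in electronic energy, unless something else is named; a barrier is counted from the separated molecules. The blind forecast that the methoxy member would have the lower barrier holds: the barrier in electronic energy above the separated molecules at ωB97M-V/def2-TZVP//B3LYP-D3(BJ)/def2-SVP in the gas phase for the methoxy member, 8.5 kcal/mol, is lower than that for the methyl member, 18.1 kcal/mol. On the size of the gap, the blind forecast of 6.0 kcal/mol for the gap by which the methoxy member would lie below the other, both barriers taken in electronic energy above the separated molecules at ωB97M-V/def2-TZVP//B3LYP-D3(BJ)/def2-SVP in the gas phase, came out 3.6 kcal/mol too small. Set side by side, the barrier in electronic energy above the separated molecules at ωB97M-V/def2-TZVP//B3LYP-D3(BJ)/def2-SVP in the gas phase of the methoxy member lies 9.6 kcal/mol below that of the methyl member. For comparison, the barrier in electronic energy above the separated molecules at B3LYP-D3(BJ)/def2-SVP in the gas phase for the methyl member, 11.5 kcal/mol, is higher than that for the methoxy member, 2.8 kcal/mol.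

For the transition states, by bond order is meant the Wiberg bond order in the IAO basis, by charge the IAO charge, at B3LYP-D3(BJ)/def2-SVP. The varied group stands on C2, and the bond at that atom is O6-C2. O6-C2 at the transition state of the methoxy member, 2.67 Å, is longer than that bond at the transition state of the methyl member, 2.41 Å. The bond at the other alkyne carbon is C8-C4. C8-C4 at the transition state of the methoxy member, 2.19 Å, is longer than that bond at the transition state of the methyl member, 1.98 Å. Each member also has its own balance between these two bonds: at the transition state of the methyl member, O6-C2 is less advanced than C8-C4, and at the transition state of the methoxy member, O6-C2 is less advanced than C8-C4. The transition state is early in both members.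

The charges on the reacting atoms come next. On C2 itself, the charge on C2 at the transition state of the methoxy member, 0.26 e, is more positive than that at the transition state of the methyl member, 0.15 e. At the other alkyne carbon, the charge on C4 at the transition state of the methoxy member, -0.33 e, is more negative than that at the transition state of the methyl member, -0.25 e. For the oxygen that attacks C2, the charge on O6 at the transition state of the methyl member, -0.46 e, and that at the transition state of the methoxy member, -0.47 e, are about the same.

The step ends in `C[c:2]1[cH:4][c:8](=[O:5])[c:1](C(F)F)[c:10](C)[o:6]1` for the methyl member and in `CO[c:2]1[cH:4][c:8](=[O:5])[c:1](C(F)F)[c:10](C)[o:6]1` for the methoxy member. The reaction energy in electronic energy between the separate, relaxed molecules of the two sides at ωB97M-V/def2-TZVP//B3LYP-D3(BJ)/def2-SVP in the gas phase for the methyl member, -60.9 kcal/mol, is higher than that for the methoxy member, -74.2 kcal/mol. How does the C8-C4 distance at the transition state go along with the barrier in this pair?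

In this pair the lower barrier in electronic energy above the separated molecules at ωB97M-V/def2-TZVP//B3LYP-D3(BJ)/def2-SVP in the gas phase goes with the longer C8-C4 distance at the transition state.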